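`C[Si](C)(C)C/[CH:6]=[CH:2]\[CH2:1][O:9][CH:5]=[CH2:8]`

The bonds of this step change in a ring of six atoms, C6, C2, C1, O9, C5 and C8, and at the transition state of each member the ring is a chair. Read along the chain of the reactant, C6 is doubly bonded to C2, C2 is joined to C1, C1 to O9 and O9 to C5, and C5 is doubly bonded to C8, so C6 and C8 are the two ends of the chain. C8-C6 forms and O9-C1 breaks. C5-O9 rises to a double bond and C1-C2 rises to a double bond, while C8-C5 drops to a single bond and C2-C6 drops to a single bond. In the product, C5 is an aldehyde carbon, and C2 and C1 make up a vinyl group on C6.

Two reactions are compared, and they differ in the group on C6: a (trimethylsilyl)methyl group in `C[Si](C)(C)C/[CH:6]=[CH:2]\[CH2:1][O:9][CH:5]=[CH2:8]`, which gives `C=C[C@H](CC=O)C[Si](C)(C)C`, and a cyanomethyl group in `N#CC/[CH:6]=[CH:2]\[CH2:1][O:9][CH:5]=[CH2:8]`, which gives `[CH2:1]=[CH:2][C@@H:6](CC#N)[CH2:8][CH:5]=[O:9]`. C6 is the ring atom at which C8-C6 forms, and two bonds separate it from C1, where O9-C1 breaks. How high is the barrier with each group? What happens at the transition state to the bond that closes on C6, and to the bond that breaks at C1? How evenly do the two bonds change, and where does the step end?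

Energies come first: energies are given in electronic energy at ωB97M-V/def2-TZVP//B3LYP-D3(BJ)/def2-SVP in the gas phase, unless something else is named, and a barrier is counted from the reactant at its lowest located minimum. With the two groups in place on C6, going from the cyanomethyl member to the (trimethylsilyl)methyl member raises the barrier in electronic energy above the reactant at its lowest located minimum at ωB97M-V/def2-TZVP//B3LYP-D3(BJ)/def2-SVP in the gas phase by 1.1 kcal/mol, from 33.3 kcal/mol to 34.4 kcal/mol.

For the two transition states, by bond order is meant the Wiberg bond order in the IAO basis, at B3LYP-D3(BJ)/def2-SVP. The group stands on C6. The bond to look at next is C8-C6, and then O9-C1. Both bonds are compared within each optimised structure: O9-C1 is further along than C8-C6 at the transition state of the (trimethylsilyl)methyl member, and at the transition state of the cyanomethyl member, C8-C6 is less advanced than O9-C1. Across the pair, the two members are about the same in the mean share of their change in bond order that the two forming and breaking bonds have made, the share of its change in bond order that C8-C6 has made and the share of its change in bond order that O9-C1 has made, all at the transition state. Along the path, the transition state is central in both members. The evenness of the change is a separate matter: the synchronicity at the transition state of the (trimethylsilyl)methyl member, 0.67, is smaller than that at the transition state of the cyanomethyl member, 0.74. At the end of the step stand the products, and in the calculation the reaction energy in electronic energy between the separate, relaxed molecules of the two sides at ωB97M-V/def2-TZVP//B3LYP-D3(BJ)/def2-SVP in the gas phase for the cyanomethyl member, -19.7 kcal/mol, is lower than that for the (trimethylsilyl)methyl member, -13.7 kcal/mol. Back at the barrier, the barrier in electronic energy above the reactant at its lowest located minimum at B3LYP-D3(BJ)/def2-SVP in the gas phase for the cyanomethyl member, 27.8 kcal/mol, is lower than that for the (trimethylsilyl)methyl member, 29.4 kcal/mol.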